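Five atoms make up the ring in which the bonds change, as the labels in `C=C/[CH:1]=[N+:5](/C)[O-:4].CN(C)[C:7]#[N:2]>>C=C[C@H:1]1[N:5](C)[O:4][C:7](N(C)C)=[N:2]1` mark them: C1, N5 and O4 on one side, C7 and N2 on the other. C1 carries the vinyl group and is doubly bonded to N5. N5 bears a methyl group and a positive charge, and O4 on it bears a negative charge. C7 carries the dimethylamino group and is triply bonded to N2.

As drawn, from left to right, this step is a 1,3-dipolar cycloaddition of a nitrone to a nitrile.

Two bonds form, C1-N2 and O4-C7, so a five-membered ring closes. C1-N5 drops to a single bond, and N2-C7 is drawn as a double bond in the product `C=C[C@@H:1]1[N:2]=[C:7](N(C)C)[O:4][N:5]1C`. The vinyl group stays on C1 and the dimethylamino group stays on C7, and the drawn product carries no formal charges.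

How high is the saddle point on the way to this ring? Any height needs a convention first. Unless something else is named, an energy here is an electronic energy at ωB97M-V/def2-TZVP on geometries from B3LYP-D3(BJ)/def2-SVP in the gas phase, and a barrier is counted from the separated molecules. On that footing the calculation gives a barrier of 12.4 kcal/mol in electronic energy above the separated molecules at ωB97M-V/def2-TZVP//B3LYP-D3(BJ)/def2-SVP in the gas phase.

Is that the only way to count from the reactant end? The two partners also form a complex, and that minimum is a starting point of its own. Counted from there, the same saddle point has a barrier of 20.6 kcal/mol in electronic energy above the complex of the two partners at ωB97M-V/def2-TZVP//B3LYP-D3(BJ)/def2-SVP in the gas phase.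

How far apart do the two zeros lie with the method that produced the geometries?

Counted from the complex of the two partners the barrier in electronic energy at B3LYP-D3(BJ)/def2-SVP in the gas phase is 11.1 kcal/mol higher than counted from the separated molecules. One caution: in a basis of this size each partner borrows the other's basis functions once the two are close, which lowers the complex and the transition state by a few kcal/mol against the separated molecules (basis-set superposition).

What happens to the count from the separated molecules when only the level of theory changes? Keeping the structures of the saddle point and of the minima on both sides as B3LYP-D3(BJ)/def2-SVP gave them, the barrier in electronic energy above the separated molecules in the gas phase is 10.0 kcal/mol at B3LYP-D3(BJ)/def2-SVP, 9.9 kcal/mol at B3LYP-D3(BJ)/6-31G(d), 10.1 kcal/mol at M06-2X/6-31G(d), 16.9 kcal/mol at ωB97X-D/def2-TZVP and 12.4 kcal/mol at ωB97M-V/def2-TZVP.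

How does each of these stand against the level of the geometries? Set against B3LYP-D3(BJ)/def2-SVP, B3LYP-D3(BJ)/6-31G(d)//B3LYP-D3(BJ)/def2-SVP moves the barrier, counted from the separated molecules, by 0.1 kcal/mol, which counts as about the same, both in electronic energy in the gas phase. In the next comparison, set against B3LYP-D3(BJ)/def2-SVP, M06-2X/6-31G(d)//B3LYP-D3(BJ)/def2-SVP moves the barrier, counted from the separated molecules, by 0.1 kcal/mol, which counts as about the same, both in electronic energy in the gas phase. And in the last, set against B3LYP-D3(BJ)/def2-SVP, ωB97X-D/def2-TZVP//B3LYP-D3(BJ)/def2-SVP raises the barrier, counted from the separated molecules, by 6.9 kcal/mol, both in electronic energy in the gas phase.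

Where does the step lead, once the ring is closed and the partners are one molecule? The step has a reaction energy of -24.0 kcal/mol in electronic energy between the minima at the two ends of the path at ωB97M-V/def2-TZVP//B3LYP-D3(BJ)/def2-SVP in the gas phase. The same path has a reaction energy of -16.8 kcal/mol in electronic energy between the minima at the two ends of the path at B3LYP-D3(BJ)/def2-SVP in the gas phase.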